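`N[c:4]1o[cH:3][c:6](N)[cH:5]1`

Notes to self on this one. Amino groups sit on C4 and C6, hydrogens on C3 and C5, and the ring oxygen links C4 to C3. The whole step, labelled: `N[c:4]1o[cH:3][c:6](N)[cH:5]1>>N[C@@:4]12O[C@@H:3]1[C:6](N)=[CH:5]2`. By its class are meant the steps of two public data sets, computed anew, that share its pattern of bonds formed, broken and changed in order between the same elements. One molecule goes in and one comes out, with the same atoms, and no partner is involved. The reactant is a neutral furan with two amino groups. Its five-membered ring runs from C4 to C5, on to C6, on to C3, and back to C4 through the oxygen. In a Kekulé drawing its two carbon-carbon double bonds are C4-C5 and C6-C3, with C6 and C5 joined by a single bond. The two carbons bonded to the oxygen carry different groups: C4 has an amino group, C3 a hydrogen. C5 lies between the two amino-bearing carbons, and C3 stands next to the amino-bearing C6. C4-C3 forms, a new bond between those two oxygen-bearing carbons. C4-C5 drops to a single bond, C6-C3 drops to a single bond, and C6-C5 rises to a double bond. Neither carbon-oxygen bond changes, no bond breaks in the drawing, and both amino groups stay where they were. The product is bicyclic: a three-membered ring of two carbons and the oxygen shares the new bond with a four-membered all-carbon ring, which holds the one remaining double bond. C4 now bears its amino group, the oxygen, C3 and C5, all through single bonds; C3 bears the oxygen, C4, C6 and its hydrogen. Both are stereocentres as drawn. C6 and C5 are the alkene carbons, C6 with the second amino group, C5 with its hydrogen. Barriers from the minimum at the reactant end of the path, in electronic energy, in the gas phase, on geometries optimised at B3LYP-D3(BJ)/def2-SVP. The barrier of this step: 75.5 kcal/mol at M06-2X/def2-TZVP; 75.1 kcal/mol at ωB97M-V/def2-TZVP; the move, -0.4 kcal/mol. For that change the class's median is -1.2 kcal/mol over 59 steps computed alike; eight of ten lie between -2.1 kcal/mol and -0.6 kcal/mol; this step lies over the upper end of that span. Add the class's median to a barrier at M06-2X/def2-TZVP: in eight of ten or more of these steps the sum lay within 0.9 kcal/mol of the barrier at ωB97M-V/def2-TZVP; on a next step of the class allow for as much. For this step the sum is 74.3 kcal/mol and the barrier at ωB97M-V/def2-TZVP 75.1 kcal/mol: 0.8 kcal/mol apart, within the allowance; that allowance is the span's longer side: a step can lie beyond the nearer end of the span and within the allowance; with nothing added the two barriers lie 0.4 kcal/mol apart; this step is one of the 59 steps counted.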